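The bonds to be broken in `CNC(=O)[C@@H]1C[C@@H:3]2[CH:2]=[N:8][C@H:9]1[N:5]=[N:4]2>>CNC(=O)[C@@H]1C[CH:3]=[CH:2][N:8]=[CH:9]1.[N:4]#[N:5]` are C3-N4 and N5-C9, and no atom takes on a new bonding partner. The step drawn here, read from left to right, is a retro-Diels-Alder loss of dinitrogen from the bicyclic adduct of an azine and an alkene. The reactant `CNC(=O)[C@@H]1C[C@@H:3]2[CH:2]=[N:8][C@H:9]1[N:5]=[N:4]2` is a bicycle with bridgeheads C3 and C9, each bearing one hydrogen, joined by three two-atom bridges. One bridge is the nitrogen pair N4-N5, drawn with a double bond, with N4 bonded to C3 and N5 bonded to C9. Another is N8-C2, also drawn double, with C2 bearing one hydrogen and bonded to C3, and N8 bonded to C9. The remaining bridge holds two unlabelled carbons: a methylene group on C3 and, on C9, a ring carbon that carries one hydrogen and the methylamide group. Any two bridges close a six-membered ring with the bridgeheads. Loss of the two bonds sets free `[N:4]#[N:5]`, in which N4-N5 is a triple bond. In the monocyclic product `CNC(=O)[C@H]1[CH:9]=[N:8][CH:2]=[CH:3]C1`, a six-membered ring with N8 as its one nitrogen, C3-C2 rises to a double bond, C9-N8 rises to a double bond and N8-C2 drops to a single bond. Counted from the reactant at its lowest located minimum: electronic energies, gas phase, geometries from B3LYP-D3(BJ)/def2-SVP throughout. The barrier of this step: 7.7 kcal/mol at B3LYP/def2-SVP; 8.4 kcal/mol at B3LYP-D3(BJ)/def2-SVP; the move, +0.7 kcal/mol. Eight of ten of the 376 steps of its class computed alike show a move between +0.1 kcal/mol and +0.6 kcal/mol, with a median of +0.3 kcal/mol: this step lies over the upper end of that span. In the median the class hardly moves, by +0.3 kcal/mol: what matters is the allowance; the barrier at B3LYP-D3(BJ)/def2-SVP of a next step computed alike is estimated by its barrier at B3LYP/def2-SVP with the class's median added, give or take 0.3 kcal/mol: of the steps counted, eight of ten or more bear that out. With nothing added this step's barrier at B3LYP/def2-SVP lies 0.7 kcal/mol from the one at B3LYP-D3(BJ)/def2-SVP; the class's median brings it to 8.0 kcal/mol, which is 0.4 kcal/mol off: outside the allowance. This step is not among the 376 steps counted.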